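What does this step do to the ring, and how high is its barrier?

Let us start from the drawing: `O=C[C:3]1=[C:4](c2ccccc2)[CH2:7][O:1][C:8](=O)[CH2:9]1>>O=C[C:3]([C:4](c1ccccc1)=[CH2:7])=[CH2:9].O=[C:8]=[O:1]`. On the left stands one molecule, a six-membered ring built from C3, C4, C7, O1, C8 and C9. C3 carries the formyl group and C4 carries the phenyl ring, and these two carbons share the only double bond of the ring. C4 is also bonded to C7, a methylene carbon, and C7 is bonded to the ring oxygen O1. O1 is bonded to C8, the carbon of the ester group, which holds a further oxygen as its carbonyl. C8 is bonded to C9, another methylene carbon, and C9 is bonded to C3. So the ester group forms one side of the ring, and a methylene carbon stands next to each end of the double bond.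

On the right stand two molecules: the diene `[CH2:9]=[C:3](C=O)[C:4](=[CH2:7])c1ccccc1` and carbon dioxide, `O=[C:8]=[O:1]`. Now go through the two sides atom by atom. The ester carbon C8 leaves with both of its oxygens, so C9-C8 breaks and C7-O1 breaks. In the departing fragment, O1-C8 rises to a double bond. In the chain that remains, C9-C3 rises to a double bond, C4-C7 rises to a double bond, and C3-C4 drops to a single bond. The formyl group stays on C3 and the phenyl ring stays on C4, so both groups end up on the inner carbons of the diene, whose ends are the former methylene carbons C7 and C9. Three curved arrows write the whole change: the electron pair of C9-C8 moves into C9-C3, the second pair of C3-C4 moves into C4-C7, and the pair of C7-O1 moves into O1-C8. All six changes belong to the same step, and one barrier answers your question.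

Each number in a solvent rests on single points at the gas-phase geometries, in electronic energy at B3LYP-D3(BJ)/def2-SVP, and is set against the gas phase; the barrier is counted from the minimum at the reactant end of the path; up to 0.5 kcal/mol counts as about the same.

The calculation gives a barrier of 45.0 kcal/mol in the gas phase.

In acetonitrile the conductor-like model lowers the barrier by 0.8 kcal/mol and SMD lowers it by 0.6 kcal/mol.

In toluene the conductor-like model lowers the barrier by 0.4 kcal/mol and SMD leaves it unchanged to the tenth of a kcal/mol: both count as about the same as in the gas phase.

In the conductor-like model the barrier comes out about the same in acetonitrile and in toluene: 0.4 kcal/mol apart.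

Charges are IAO charges.

The labelled atoms are the six ring atoms C3, C4, C7, O1, C8 and C9 as drawn, where C9-C8 and C7-O1 break, C9-C3, C4-C7 and O1-C8 rise to double bonds, and C3-C4 drops to a single bond.

At the transition state the labelled atoms bear 0.12 e more charge, signs aside, than at the reactant end of the path.

Of every 100 steps computed alike whose labelled atoms bear over 0.10 e more charge, signs aside, at the transition state, acetonitrile in the conductor-like model lowers the barrier in 64, leaves it about the same in 20 and raises it in 16: this step is one of the 64 with the lower barrier; in SMD acetonitrile lowers this step's barrier.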